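`c1c2[CH2:3][N:6]([CH2:1]Cn2cc1C(NO)=O)[C:7]([c:4]1sc2c(cccc2)[cH:2]1)=[O:5]`

Two methylene groups of a six-membered ring, C1 and C3, sit on N6, while O5 and a benzothiophene, joined through C4, sit on C7. Those are the neighbours to watch for your question about how this amide turns. Here is the molecule: `c1c2[CH2:3][N:6]([CH2:1]Cn2cc1C(NO)=O)[C:7]([c:4]1sc2c(cccc2)[cH:2]1)=[O:5]`

What happens here is a rotation about the carbon-nitrogen bond of a tertiary amide. The ring holding N6 is fused to a pyrrole. C1 reaches the pyrrole nitrogen through one further methylene, and C3 goes straight to a pyrrole carbon. Both energies and geometries are those of the neural network potential OrbMol v2. The pyrrole also carries a hydroxamic acid, away from the moving part. Start and finish are drawn alike, with every bond kept, and the drawing leaves several matters open. Which neighbour of N6 faces O5 at each end? Does C7-N6 itself change on the way over? What does N6 do? Does the benzothiophene stay put? What does the passage cost?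

At the outset C3 stands on the side of O5, and at the finish C1 does. At the top both groups on N6 lean toward O5, one on each face of the carbonyl plane. Now follow the torsions, with O5 as the reference. The dihedral angle O5-C7-N6-C1 reads 61° at the top, against about 150° at the outset and about 0° at the finish. At the top the torsion O5-C7-N6-C3 comes to -61°; it is about 0° at the outset and about -150° at the finish. Next come the bonds around the axle. C7-N6 passes from 1.37 Å at the outset to 1.44 Å at the top and to 1.37 Å at the finish. At the outset the sum of the three bond angles at N6 is 354°, at the top about 330°, at the finish 355°. C7-O5 runs from 1.22 Å at the outset to 1.21 Å at the top and to 1.22 Å at the finish. Then look across C7, toward sulfur's ring. The group joined through C7-C4 turns as well. The departure from flat about C7-C4 goes from about 35° at the outset to about 0° at the top and to about 40° at the finish. C7-C4 passes from 1.49 Å at the outset to 1.47 Å at the top and to 1.49 Å at the finish. OrbMol v2 aims to copy ωB97M-V/def2-TZVPD. That leaves the energies, the last of your open matters.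

The scale is gas-phase electronic energy, from the first minimum. The passage over the top meets a barrier of 9.9 kcal/mol. The path started from a single starting conformer. The end minus the start comes to 0.5 kcal/mol, and the two count as level. Only one of the two paths over the top was computed.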